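The forecaster could see the structures, the bonds that change, the level, the medium and what was asked. It could see no energy, no length and no bond order from the calculation. The step as drawn is this:

`C=C(C(C)(C)C)/[CH:8]=[CH:9]\[CH:6]=[CH:3]/[CH3:2]>>C=C(C(C)(C)C)[CH2:8]/[CH:9]=[CH:6]\[CH:3]=[CH2:2]`

The step drawn here, read from left to right, is a [1,5]-sigmatropic hydrogen shift.

What can be read off the drawing? In the reactant, H2 stands on C2, the methyl carbon at one end of a chain that runs C2, C3, C6, C9, C8. C3 and C6 are joined by a double bond, and so are C9 and C8. C8 is also bonded to the carbon that bears the methylene group and the tert-butyl group. H2-C2 breaks and H2-C8 forms. C2-C3 and C6-C9 rise to double bonds, while C3-C6 and C9-C8 drop to single bonds.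

What barrier should such a step have? The forecaster reasoned that the conjugated triene of the reactant would lose some of its conjugation in the product. It also reasoned that turning C8 into a saturated carbon would relieve some of the push between the tert-butyl group and the chain. Those two effects should roughly cancel. A barrier close to that of the unsubstituted parent shift was therefore expected.

What should the transition state look like? The forecaster expected a nearly symmetric arrangement, with the two partial bonds to H2 close in length. It reasoned that the product would be slightly less stable than the reactant. The hydrogen should then have moved a bit past the midpoint, with H2-C2 a little longer than H2-C8. The forecaster judged that this difference would be small and that the transition state would be central.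

How high is the climb? Here the level is ωB97M-V/def2-TZVP//B3LYP-D3(BJ)/def2-SVP in the gas phase, energies are told in electronic energy and a barrier is measured from the reactant at its lowest located minimum, save where something else is named. In the calculation, on the geometries optimised at B3LYP-D3(BJ)/def2-SVP, the saddle point's and those of the minima on both sides, the barrier in electronic energy above the reactant at its lowest located minimum in the gas phase comes to 38.0 kcal/mol at B3LYP-D3(BJ)/def2-SVP, 39.6 kcal/mol at B3LYP-D3(BJ)/6-31G(d), 40.5 kcal/mol at M06-2X/6-31G(d), 40.7 kcal/mol at ωB97X-D/def2-TZVP and 40.7 kcal/mol at ωB97M-V/def2-TZVP. The blind forecast of 37.0 kcal/mol for the barrier in electronic energy above the reactant at its lowest located minimum at ωB97M-V/def2-TZVP//B3LYP-D3(BJ)/def2-SVP in the gas phase came out 3.7 kcal/mol too low.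

How long is the forming bond at the saddle point? The optimised structures give an H2-C8 distance of 1.10 Å at the product end of the path, and the saddle point itself has an H2-C8 distance of 1.46 Å at the transition state. The forecast of 1.40 Å for H2-C8 came out 0.06 Å too short, which counts as a hit.

And the breaking bond? The path opens with an H2-C2 distance of 1.10 Å at the reactant end of the path, and the saddle point has an H2-C2 distance of 1.43 Å at the transition state. The forecast of 1.44 Å for H2-C2 came out 0.01 Å too long, which counts as a hit.

What of the carbon chain between the two ends? Bond orders are Wiberg bond orders in the IAO basis and charges are IAO charges, at B3LYP-D3(BJ)/def2-SVP. The saddle point carries C2-C3 with a bond order of 1.43 at the transition state and C6-C9 with a bond order of 1.52. Beside these two stand C3-C6 with a bond order of 1.39 and C9-C8 with a bond order of 1.30.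

How far have the two bonds to H2 come at that point? The computed structure has H2-C8 with a bond order of 0.44 and H2-C2 with a bond order of 0.46. H2-C8 stands at 47% of its change in bond order, and H2-C2 stands at 52% of its change in bond order. The blind forecast that the transition state would be central holds: the saddle point is central.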